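I start with the ring as drawn, `C=[C:9]1[CH2:1][N:8]=[CH:5][CH2:2]1`. It has five members. C9 carries a methylene group outside the ring, joined by a double bond. On either side of C9 sit two ring methylene carbons, C1 and C2. C1 is bonded to N8. N8 is doubly bonded to C5, which bears one hydrogen. C5 is bonded to C2, and that closes the ring.

Now the products: `[N+:8](=[CH-:5])=[CH2:1]` and `C=[C:9]=[CH2:2]`. The ring comes apart into two fragments. One fragment holds C1, N8 and C5, with a formal positive charge on N8 and a formal negative charge on C5. The other holds C2, C9 and the outer methylene carbon.

Which bonds must go? C2-C5 breaks. C1-C9 breaks. That frees the two fragments. What is left behind adjusts: C2-C9 rises to a double bond, and C1-N8 rises to a double bond. I commit to that: two ring bonds are cut and two neighbouring bonds take up double-bond character, all in the same step.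

The saddle point and the minima on both sides were optimised at B3LYP-D3(BJ)/def2-SVP. The other levels are single points on those geometries. I need a convention before any energy: what follows is electronic energy at B3LYP-D3(BJ)/def2-SVP in the gas phase wherever nothing else is named, with each barrier counted from the minimum at the reactant end of the path.

My questions are these. How high is the barrier for splitting this ring? What does the number do when the level is changed?

I take the shifts one level at a time. For the same functional without its correction term, going from B3LYP-D3(BJ)/def2-SVP to B3LYP/def2-SVP//B3LYP-D3(BJ)/def2-SVP, in electronic energy in the gas phase, moves the barrier, counted from the minimum at the reactant end of the path, by 0.1 kcal/mol, which counts as about the same. For the remaining level, going from B3LYP-D3(BJ)/def2-SVP to ωB97M-V/def2-TZVP//B3LYP-D3(BJ)/def2-SVP, in electronic energy in the gas phase, raises the barrier, counted from the minimum at the reactant end of the path, by 7.9 kcal/mol.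

Now the barriers themselves, in that order of levels: on the geometries optimised at B3LYP-D3(BJ)/def2-SVP, the saddle point's and those of the minima on both sides, the barrier in electronic energy above the minimum at the reactant end of the path in the gas phase comes to 88.7 kcal/mol at B3LYP-D3(BJ)/def2-SVP, 88.8 kcal/mol at B3LYP/def2-SVP and 96.6 kcal/mol at ωB97M-V/def2-TZVP.

What does the step cost between its two end minima? At the geometry's own level the calculation finds a reaction energy in electronic energy between the minima at the two ends of the path at B3LYP-D3(BJ)/def2-SVP in the gas phase that comes to 78.0 kcal/mol. Next I note a reaction energy in electronic energy between the minima at the two ends of the path at B3LYP/def2-SVP//B3LYP-D3(BJ)/def2-SVP in the gas phase that comes to 75.5 kcal/mol. The last entry is a reaction energy in electronic energy between the minima at the two ends of the path at ωB97M-V/def2-TZVP//B3LYP-D3(BJ)/def2-SVP in the gas phase that comes to 84.1 kcal/mol.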